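`c12[C@@H:2](NCCc2cccc1)[C:3](=[O:4])[NH:5][c:1]1[c:6](OC)cccc1`

The part that moves is the C3-N5 bond, which joins the carbonyl carbon C3 to the nitrogen N5 in this molecule: `c12[C@@H:2](NCCc2cccc1)[C:3](=[O:4])[NH:5][c:1]1[c:6](OC)cccc1`. The step is a turn around the carbon-nitrogen bond in an N-aryl amide. N5 also carries H5 and, through C1, an aryl ring whose C6, next to C1, bears a methoxy group, while C3 is bonded to C2 of a six-membered ring that contains an amine nitrogen and is fused to a benzene ring. The source of both energies and geometries is a neural network potential named OrbMol v2.

The forecaster was given the structures, the kind of step and a remark on the starting form, and no number. It judged the starting form to be the less favoured amide geometry, with the aryl ring pushed against the crowded ring carbon C2, forced out of the amide plane and robbed of conjugation, while the methoxy group on C6 added bulk. It took the final form to be the usual arrangement, in which the aryl ring could lie almost flat with its ortho hydrogen near O4, and H5 could reach both the ring amine nitrogen on C2 and the methoxy oxygen on C6 in a forked contact. These gains, added to the ordinary preference for that arrangement, led it to place the end clearly below the start. For the barrier, it reasoned that the partial double bond between C3 and N5 had to break, and that the aryl group, already drawing on the nitrogen lone pair, left this bond weaker than in an alkyl amide. It then counted the climb from the less stable start as the climb from the stable form minus the gap between the forms, noting that the saddle lost some contacts while gaining little. At the saddle, it pictured the lone pair leaving the carbonyl and the nitrogen pyramidalising, with C3-N5 stretching toward a single bond.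

In the starting form H5 stands on the side of O4, and in the final form C1 does. Barriers start from the starting minimum, as gas-phase electronic energy. The computation shows a 13.7 kcal/mol barrier. The path was followed from a single initial conformer. For the barrier the forecast came to 13.0 kcal/mol, 0.7 kcal/mol too low. The second minimum sits 3.1 kcal/mol below the first. For the end minus the start the forecast stood at -6.0 kcal/mol, 2.9 kcal/mol too low. The same summit gives a return barrier of 16.8 kcal/mol. OrbMol v2 was trained to match ωB97M-V in def2-TZVPD.

Turning to the geometry, C3-N5 moves from 1.36 Å through 1.44 Å at the top of the barrier to 1.36 Å. For the axis at the saddle point the guess, 1.44 Å, equals what was computed. At the top of the barrier the total of the bond angles around N5 comes to about 340°; it is 360° in the starting form and 360° in the final form. C3-O4 reads 1.20 Å at the top of the barrier, against 1.22 Å in the starting form and 1.22 Å in the final form. At the top of the barrier both groups on N5 lean toward O4, one on each face of the carbonyl plane. The dihedral angle O4-C3-N5-H5 reads 68° at the top of the barrier, against about 10° in the starting form and about 175° in the final form. The dihedral angle O4-C3-N5-C1 is about -175° in the starting form, -62° at the top of the barrier and about 0° in the final form. The tilt about C1-N5, counted from flat, reads about 30° at the top of the barrier, against about 55° in the starting form and about 0° in the final form. The group joined through C1-N5 turns as well. A turn about C3-C2 comes with the motion. Only one of the two ways over the top was computed.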